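`C[C:2](N)=[O:4].[H]/N=[CH:9]/[NH2:3]`

The bonds to make and break run between the named atoms H9, H3, C2, O4, C9 and N3 of `C[C:2](N)=[O:4].[H]/N=[CH:9]/[NH2:3]>>C[CH:2](N)[OH:4].N=[C:9]=[NH:3]`. A carbon-hydrogen bond forms, a hydrogen-oxygen bond forms, a carbon-hydrogen bond breaks, a hydrogen-nitrogen bond breaks, a carbon-nitrogen single bond becomes a double bond and a carbon-oxygen double bond becomes a single bond: this pattern the step shares with the other members of its class, steps that start from two molecules, all from a public data set, all recomputed alike. Membership goes by the changing bonds and by which of them share an atom, not by what else the molecules bear; the largest member has 9 non-hydrogen atoms.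

In acetamide, `C[C:2](N)=[O:4]`, C2 carries a methyl group and an amino group and is double-bonded to O4. In formamidine, `[H]/N=[CH:9]/[NH2:3]`, C9 carries H9, a double bond to an unlabelled imine nitrogen with its own hydrogen, and a single bond to N3, the amino nitrogen, which bears H3 and a second hydrogen. H9 and H3 both start on formamidine and both end on the acetamide skeleton. C9-H9 breaks and C2-H9 forms, which passes H9 from carbon to carbon. N3-H3 breaks and O4-H3 forms, which passes H3 from nitrogen to oxygen. At the saddle point the reacting atoms form a ring of six atoms: C2, H9, C9, N3, H3 and O4. C2-O4 drops to a single bond, and N3-C9 rises to a double bond. The products are `C[CH:2](N)[OH:4]`, where C2 now bears the former H9 and a hydroxyl group made of O4 and the former H3 beside its methyl and amino groups, and the carbodiimide `N=[C:9]=[NH:3]`, where C9 now bears two double bonds to nitrogen and N3 bears one hydrogen.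

Electronic energies in the gas phase, barriers from the separated molecules; both levels on geometries from B3LYP-D3(BJ)/def2-SVP. -4.4 kcal/mol: by so much this step's barrier moves from B3LYP/def2-SVP, 53.4 kcal/mol, to B3LYP-D3(BJ)/def2-SVP, 49.0 kcal/mol. Eight of ten of the 47 steps of its class computed alike show a move between -6.1 kcal/mol and -3.6 kcal/mol, with a median of -4.5 kcal/mol: this step lies inside that span. The barrier at B3LYP/def2-SVP with the class's median added came within 1.6 kcal/mol of the barrier at B3LYP-D3(BJ)/def2-SVP in eight of ten or more of these steps: allow for as much on a next step of the class. This step itself: 53.4 kcal/mol at B3LYP/def2-SVP against 49.0 kcal/mol at B3LYP-D3(BJ)/def2-SVP, 4.4 kcal/mol apart; with the median added 48.9 kcal/mol, 0.1 kcal/mol apart: within the allowance. This step is itself among the 47 steps counted.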